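The bonds to be made in `C[CH:7]=[N+:8]=[N-:9].COC(=O)[C:4]#[N:6]>>COC(=O)[C:4]1=[N:6][N:9]=[N:8][C@@H:7]1C` are C7-C4 and N9-N6. The step drawn here, read from left to right, is a 1,3-dipolar cycloaddition of a diazo compound to a nitrile. The diazo compound is `C[CH:7]=[N+:8]=[N-:9]`: its reacting atoms are a chain of three, C7, N8 and N9, joined by two bonds drawn double, with a formal positive charge on the middle atom N8 and a formal negative charge on the terminal atom N9. The nitrile is `COC(=O)[C:4]#[N:6]`: its reacting atoms are the two ends of the triple bond, C4 and N6. The product is `COC(=O)[C:4]1=[N:6][N:9]=[N:8][C@@H:7]1C`, a five-membered ring of two carbons and three nitrogens, in which N6, N9 and N8 stand in an unbroken run and no atom carries a formal charge.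

Read from these structures, the two ends of the chain add across the two ends of the triple bond. C7 bonds to C4, so C7-C4 forms as a new carbon-carbon bond. N9 bonds to N6, so N9-N6 forms as a new nitrogen-nitrogen bond. These two links close the ring. No bond breaks as drawn: every atom keeps the neighbours it started with. Two of the bonds already present change in the drawing. C7-N8 drops to a single bond, and C4-N6 drops to a double bond. N8-N9 is drawn double on both sides of the arrow, in the diazo compound and in the ring.

The reacting atoms carry few groups. C7 bears one methyl group and one hydrogen, and it keeps both, so in the product C7 is a ring carbon with four single bonds and a defined configuration as drawn. C4 bears the ester group, joined through its carbonyl carbon, with the methoxy group at the far side of that carbonyl carbon. N6, N8 and N9 bear no substituent on either side of the arrow. In the product the ester group therefore stands on the doubly bonded ring carbon C4, right next to C7 with its methyl group. At the saddle point the five reacting atoms C7, C4, N6, N9 and N8 form a ring.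

How far a bond has come means the share that it has made of its change in Wiberg bond order between the path's two ends; energies are electronic, at B3LYP-D3(BJ)/def2-SVP, in the gas phase, counted from the complex of the two partners. 14.5 kcal/mol up to the saddle point, -12.1 kcal/mol from end to end of the path. The saddle point in numbers: C7-C4 2.02 Å (bond order 0.41) and N9-N6 2.46 Å (bond order 0.22). On the mean the two forming bonds have come 31% of their way at the saddle point; the 53 steps of its class computed alike show a median of 33%, eight of ten between 28% and 37%: this step lies inside that span. Up to a reaction energy of -10.0 kcal/mol, their median, these steps make up the more downhill half, with saddle points at a median of 31%; the other half at 36%: in this class the bonds have come less far at the saddle points of the more downhill steps; this step is of the more downhill half. Taken class by class, 154 classes computed alike: the classes' saddle points lie at a median of 26% in the third with the most downhill median reaction energies (-108.0 kcal/mol to -35.0 kcal/mol), 39% in the middle third, 51% in the third at the uphill end (-10.0 kcal/mol to +38.3 kcal/mol); this step's class, at -10.0 kcal/mol, belongs to the last third; for related steps textbooks know this direction, the more downhill the earlier the saddle point, as the Hammond postulate. In 55 of every 100 steps of this step's class the bond that stands in C7-C4's place is further along at the saddle point than the one in N9-N6's, in 0 the other way round; in 45 the two are level or no call can be made; in this step C7-C4 is the further along. On a next step of this step's class allow for 5 points to either side of the class's median: eight of ten or more of its steps lie within that; less far the more downhill that next step is.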